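A: In `O=[C:3]=[CH:9]/[CH:8]=[C:5](/c1ccccn1)[CH:2]=[CH2:4]>>O=[C:3]1[CH2:4][CH:2]=[C:5](c2ccccn2)[CH:8]=[CH:9]1` one bond has to be made, C3-C4, and none has to be broken.

B: Then what happens to the double bonds along the chain of `C=C/C(=C\C=C=O)c1ccccn1`?

A: Read it from the oxygen. C3 carries the oxygen and is double-bonded to C9, C8 is double-bonded to C5, and C2 is double-bonded to the methylene end C4. Single bonds C9-C8 and C5-C2 link these three double bonds.

B: And in `O=C1C=CC(c2ccccn2)=CC1`?

A: C3-C9 drops to a single bond, C8-C5 drops to a single bond and C2-C4 drops to a single bond. C9-C8 rises to a double bond and C5-C2 rises to a double bond. The oxygen stays on C3, which starts as the central carbon of a ketene and ends as a ring ketone carbon.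

B: Does any hydrogen have to shift?

A: None does. C9, C8 and C2 keep one hydrogen each, and C4 keeps two.

B: Can the two ends of the chain reach each other, given the drawn double bond at the centre?

A: The bond C8-C5 is drawn with C9 and C2 on the same side and the nitrogen-bearing ring on the other, so a ring can close through C3 and C4.

B: What ring is that, and what becomes of the nitrogen-bearing ring on C5?

A: A six-membered all-carbon ring, running C3, C4, C2, C5, C8, C9 and back to C3. The nitrogen-bearing ring stays on C5, joined through the carbon beside its nitrogen, and none of its atoms changes a bond.

B: So C3, the ketene carbon, takes the methylene end C4 as its new partner. How high is the barrier to that closure?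

A: Each number in a solvent rests on single points at the gas-phase geometries, in electronic energy at B3LYP-D3(BJ)/def2-SVP, and is set against the gas phase; the barrier is counted from the minimum at the reactant end of the path; up to 0.5 kcal/mol counts as about the same. The calculation finds a barrier of 6.4 kcal/mol in the gas phase.

B: In the conductor-like model acetonitrile lowers the barrier by 0.2 kcal/mol and toluene lowers it by 0.1 kcal/mol: both count as about the same as in the gas phase.

A: In SMD acetonitrile lowers the barrier by 0.5 kcal/mol and toluene lowers it by 0.4 kcal/mol: both count as about the same as in the gas phase.

B: For each solvent the two continuum models, the conductor-like one and SMD, give barriers within 0.5 kcal/mol of each other.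

A: Charges are IAO charges. The labelled atoms are the carbons C3, C4, C2, C5, C8 and C9 of the chain as drawn, and at them C3-C4 forms, C9-C8 rises to a double bond, C5-C2 rises to a double bond, C3-C9 drops to a single bond, C8-C5 drops to a single bond and C2-C4 drops to a single bond.

B: The labelled atoms bear about as much charge, whatever its sign, at the transition state as at the reactant end of the path. Take 100 steps computed alike whose labelled atoms bear about as much charge, signs aside, at the transition state: acetonitrile in the conductor-like model lowers the barrier in 51 of them, leaves it about the same in 33 and raises it in 16; this step is among the 33 with about the same barrier; in SMD acetonitrile leaves this step's barrier about the same.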